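`CC(C)[C@:5]1([Se@:6](C)=[O:1])CCC[CH2:3]1`

H3-O1 has to form, and H3-C3 and C5-Se6 have to break, on the way across `CC(C)[C@:5]1([Se@:6](C)=[O:1])CCC[CH2:3]1>>CC(C)[C:5]1=[CH:3]CCC1.C[Se:6][OH:1]`. The step drawn here, read from left to right, is a selenoxide syn elimination. What do you have on the left? One molecule, built on a five-membered carbon ring. What sits at C5? The isopropyl group and Se6, beside its two ring neighbours, one of which is C3. Se6 carries a methyl group and O1, drawn with a double bond, and Se6 is drawn as a stereocentre. C3 is a ring methylene, and H3 is one of its two hydrogens. The carbon that gives up selenium and the carbon that gives up hydrogen are therefore neighbours. And on the right? Two separate molecules. One is the ring alkene `CC(C)[C:5]1=[CH:3]CCC1`: C3-C5 rises to a double bond, the isopropyl group stands on the alkene carbon C5, and C3 carries one hydrogen. The other is the small selenium compound `C[Se:6][OH:1]`, in which Se6 bears the methyl group and a single bond to O1. Where has H3 gone? It passes from C3 to O1, which ends up as a hydroxyl oxygen on Se6. Both levels are run on one set of geometries, from B3LYP-D3(BJ)/def2-SVP; a reaction energy is the difference between the separate, relaxed molecules of the two sides; all energies are electronic energies in the gas phase. At B3LYP/def2-SVP this step's reaction energy is -11.1 kcal/mol; at B3LYP-D3(BJ)/def2-SVP it is 0.7 kcal/mol: the reaction energy shifts by +11.8 kcal/mol; so the reaction energy changes sign with the level. For this class (99 counted steps), the same change of level shifts the reaction energy by +8.2 kcal/mol in the median, by +6.4 kcal/mol to +11.7 kcal/mol in eight of ten; this step, one of those counted, lies over that span. For a further step in this class, the estimate of the reaction energy at B3LYP-D3(BJ)/def2-SVP is the value at B3LYP/def2-SVP plus 8.2 kcal/mol, usually to within 3.5 kcal/mol, as far as that span reaches from the median; the margin is on the shift between the two levels alone, not on how accurate either level is. This step by the rule: -11.1 kcal/mol plus 8.2 kcal/mol comes to -2.9 kcal/mol; at B3LYP-D3(BJ)/def2-SVP the calculation gives 0.7 kcal/mol, a gap of 3.6 kcal/mol, outside the margin.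

How often such an estimate holds was counted on some computed cases of the class; for further cases it may hold less often.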